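Three bonds are at stake in `O=[N+]([O-])c1cccc(C[C:1]#[CH:7])c1.C[B:4](C)[Cl:6]>>C[B:4](C)/[CH:7]=[C:1](/Cc1cccc([N+](=O)[O-])c1)[Cl:6]`: C7-B4 and C1-Cl6 form, and B4-Cl6 breaks. The step drawn here, read from left to right, is a haloboration of an alkyne, boron and the halogen adding to one side over four centres. Partner A is `[CH:7]#[C:1]Cc1cccc([N+](=O)[O-])c1`, which bears C1 and C7, and partner B is `C[B:4](C)[Cl:6]`, which bears B4 and Cl6.

Reading the structures, chlorine travels from boron to C1, and C7 takes up the boron, so B4, Cl6, C1 and C7 are the four atoms to watch. C7 is the alkyne carbon that carries hydrogen, and that hydrogen stays in place. C1 is the alkyne carbon that carries the methylene link to the ring with the nitro group, and no bond of that ring changes. Boron keeps its two methyl groups. The triple bond C7-C1 is a double bond in the product.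

That leaves several things to ask. How long are the three bonds at the saddle point? Does the boron-carbon bond run ahead of the chlorine transfer, or the other way round? Which partner gives up electrons to the other? How high is the climb, and where does the step end?

The optimised saddle point has lengths of 1.71 Å for C7-B4 and 2.48 Å for C1-Cl6 and 2.03 Å for B4-Cl6 at the transition state, with a single imaginary frequency of 306i cm-1. In the motion over the saddle point, of the stretching of the three forming and breaking bonds in the imaginary mode, C1-Cl6 makes up 65%. A length needs a yardstick, and the ends of the path supply one: B4-Cl6 measuring 1.80 Å at the reactant end of the path, C7-B4 measuring 1.57 Å at the product end of the path and C1-Cl6 measuring 1.76 Å.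

To compare the bonds directly, by bond order is meant the Wiberg bond order in the IAO basis, by charge the IAO charge, at B3LYP-D3(BJ)/def2-SVP. On that scale, C7-B4 has covered 62% of the way to its product bond order at the transition state, B4-Cl6 has covered 39% of the way to its product bond order and C1-Cl6 has covered 21% of the way to its product bond order. At the transition state, C7-B4 is further along than B4-Cl6, and at the transition state, C1-Cl6 is less advanced than B4-Cl6. The transition state is central, with a synchronicity of 0.74 at the transition state.

Now the electrons. Partner A has given up 0.31 e of charge at the transition state, and partner B has taken up 0.31 e of charge at the transition state. The atom receiving the chlorine appears as C1 with a charge of -0.02 e at the reactant end of the path and as C1 with a charge of 0.19 e at the transition state. The chlorine itself appears as Cl6 with a charge of -0.13 e at the reactant end of the path and as Cl6 with a charge of -0.27 e at the transition state.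

That leaves the energy of the step, and here energies are given in free energy (harmonic, 1 M) at ωB97M-V/def2-TZVP//B3LYP-D3(BJ)/def2-SVP in the gas phase and a barrier is counted from the separated molecules, unless something else is named. The calculation gives a barrier of 27.9 kcal/mol at ωB97M-V/def2-TZVP//B3LYP-D3(BJ)/def2-SVP in the gas phase, in free energy (harmonic, 1 M), above the separated molecules. On the far side of the saddle point, the step ends with a -0.8 kcal/mol reaction energy at ωB97M-V/def2-TZVP//B3LYP-D3(BJ)/def2-SVP in the gas phase, in free energy (harmonic, 1 M), between the separate, relaxed molecules of the two sides.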